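`[CH3:1][OH:6].Fc1cc(F)cc([C:7](C(F)F)=[O:5])c1>>[CH2:1]=[O:6].Fc1cc(F)cc([C@@H:7](C(F)F)[OH:5])c1`

`[CH3:1][OH:6].FC(F)[C:7](c1ccccn1)=[O:5]>>[CH2:1]=[O:6].FC(F)[C@@H:7](c1ccccn1)[OH:5]`

One class holds both reactions shown: taken from left to right as drawn, either one is an uncatalysed transfer of two hydrogens from an alcohol to a carbonyl group.

Both reactions start from methanol and end with formaldehyde, and in both the second molecule carries a difluoromethyl group on C7. On the left-hand side, that second molecule is a ketone, with C7 double-bonded to O5. On the right-hand side, it is a secondary alcohol, with the former H1 on C7 and the former H6 on O5, and it stands beside formaldehyde.

The right-hand side has two bonds that the left-hand side lacks: H1-C7 and H6-O5. Two bonds of methanol are gone: H1-C1 and O6-H6. C7-O5 drops to a single bond, and C1-O6 rises to a double bond.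

The one group that changes is the aromatic ring on C7. In the 3,5-difluorophenyl member it is a six-membered carbon ring with two fluorines; in the 2-pyridyl member it is a six-membered ring with one nitrogen. On both sides of each reaction, this ring is bonded directly to C7, one of the atoms whose bonds change. In the 2-pyridyl member, the ring nitrogen is two bonds from C7, next to the ring carbon that carries C7. In the 3,5-difluorophenyl member, each fluorine is four bonds from C7.

The reaction energies compared come from the single level B3LYP-D3(BJ)/def2-SVP, for the gas phase; a reaction energy is, for both members, the difference between the separate, relaxed molecules of the two sides, left-hand side subtracted from right-hand side; two reaction energies within 1.0 kcal/mol of each other are too close to call; otherwise the more negative one is named as the lower; structures are not part of the comparison: reactants and products are those of B3LYP-D3(BJ)/def2-SVP, and so are the harmonic frequencies; the zero-point-corrected energy of a molecule is its electronic energy together with what its harmonic vibrations hold at absolute zero.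

The 3,5-difluorophenyl member has a reaction energy of 2.8 kcal/mol in electronic energy, the 2-pyridyl member one of -1.5 kcal/mol: a difference of 4.3 kcal/mol, and the 2-pyridyl member lies lower.

For the reaction energy in the zero-point-corrected energy the calculation returns 2.2 kcal/mol for the 3,5-difluorophenyl member and -2.1 kcal/mol for the 2-pyridyl member: the 2-pyridyl member is lower in reaction energy by 4.3 kcal/mol.

The difference, the 2-pyridyl member's reaction energy less the 3,5-difluorophenyl member's, is what a formal exchange would cost or give: the 2-pyridyl member's reaction forwards together with the 3,5-difluorophenyl member's backwards.

As the kind of energy changes, the 3,5-difluorophenyl member's reaction energy shifts by -0.6 kcal/mol, the 2-pyridyl member's by -0.6 kcal/mol; the difference is -4.3 kcal/mol both times: unchanged to the tenth.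

The count for this class covers 242 pairs built from 215 reactions: 0.2 kcal/mol is the median size of a difference's change, 0.3 kcal/mol that of a reaction energy's shift; in eight pairs out of ten the change is 0.4 kcal/mol or less; for the 153 pairs that can be ranked in electronic energy, the ranking in the zero-point-corrected energy is the same in 145, reversed in none and too close to call in 8; this pair is part of that count.

Given a further pair from this class, take the difference in the zero-point-corrected energy to be its value in electronic energy: within 0.4 kcal/mol of that value eight times out of ten; in 145 of the 153 ranked pairs the lower member stays the same; the 0.2 kcal/mol of a difference compares with 0.3 kcal/mol for a reaction energy on its own: larger, though not double; agreement between the two settings is counted; the accuracy of the harmonic treatment is a separate matter.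

The rule holds exactly here: the difference is the same to the tenth at both settings; the ranking is the same both times: the 2-pyridyl member lies lower in electronic energy and in the zero-point-corrected energy.

How often such an estimate holds was counted on some computed cases of the class; for further cases it may hold less often.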